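In `CC(=O)/[CH:9]=[N+:7](/C)[O-:5]` the carbon C9 carries an acetyl group and one hydrogen and is drawn with a double bond to N7. N7 bears a methyl group and a formal positive charge, and its neighbour O5 bears the formal negative charge. In `O=C(C(F)(F)F)[CH:3]=[CH2:8]` the alkene carbon C3 is attached to a ketone carbonyl that carries a trifluoromethyl group, while C8 is an unsubstituted methylene end. The product `CC(=O)[C@@H:9]1[N:7](C)[O:5][C@H:3](C(=O)C(F)(F)F)[CH2:8]1` joins the two molecules through two new bonds: C9-C8 forms and O5-C3 forms. As drawn, C9-N7 drops to a single bond and C8-C3 drops to a single bond, and the formal charges on N7 and O5 are gone. The acetyl group remains on C9 and the trifluoroacetyl group on C3, next to the ring oxygen.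

At the saddle point the reacting atoms C9, N7, O5, C3 and C8 form a ring of five atoms, in the exo arrangement. This saddle point and the minima on both sides were optimised at B3LYP-D3(BJ)/def2-SVP in the gas phase; each of the other two levels is a single point on those structures. How high is the barrier of this step, and how does the number differ when the level is changed? For the energies a convention is needed: barriers are counted from the separated molecules; unless something else is named they are given in electronic energy, in the gas phase, at B3LYP-D3(BJ)/def2-SVP.

The shifts come before the barriers themselves. With the basis set kept, set against B3LYP-D3(BJ)/def2-SVP, PBE0-D3(BJ)/def2-SVP//B3LYP-D3(BJ)/def2-SVP lowers the barrier, counted from the separated molecules, by 1.8 kcal/mol, both in electronic energy in the gas phase. For the third level, set against B3LYP-D3(BJ)/def2-SVP, ωB97X-D/def2-TZVP//B3LYP-D3(BJ)/def2-SVP raises the barrier, counted from the separated molecules, by 7.3 kcal/mol, both in electronic energy in the gas phase.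

What, then, are the barriers at the three levels? For the geometry's own level the calculation finds a 2.6 kcal/mol barrier in electronic energy above the separated molecules at B3LYP-D3(BJ)/def2-SVP in the gas phase. The first single point yields a 0.7 kcal/mol barrier in electronic energy above the separated molecules at PBE0-D3(BJ)/def2-SVP//B3LYP-D3(BJ)/def2-SVP in the gas phase. The second single point has a 9.9 kcal/mol barrier in electronic energy above the separated molecules at ωB97X-D/def2-TZVP//B3LYP-D3(BJ)/def2-SVP in the gas phase.

What does ring closure return in energy? On the optimised structures the step has a reaction energy in electronic energy between the separate, relaxed molecules of the two sides at B3LYP-D3(BJ)/def2-SVP in the gas phase that comes to -25.3 kcal/mol. Next stands a reaction energy in electronic energy between the separate, relaxed molecules of the two sides at PBE0-D3(BJ)/def2-SVP//B3LYP-D3(BJ)/def2-SVP in the gas phase that comes to -32.8 kcal/mol. The third level comes with a reaction energy in electronic energy between the separate, relaxed molecules of the two sides at ωB97X-D/def2-TZVP//B3LYP-D3(BJ)/def2-SVP in the gas phase that comes to -25.5 kcal/mol.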